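I read the drawing: `C[C@@H]1[C@@H](C=O)[C@H:4]2[CH:1]=[CH:9][C@@H:8]1[N:2]=[N:6]2>>C[C@@H]1[C@@H](C=O)[CH:4]=[CH:1][CH:9]=[CH:8]1.[N:2]#[N:6]`. C4 is bonded to the ring carbon that bears the formyl group. C8 is bonded to the ring carbon that bears the methyl group. Those two substituted carbons are joined to each other. C1 and C9 share the ring double bond. N2 and N6 are the azo bridge between C8 and C4. Two bonds break: C8-N2 and N6-C4. On the right of the arrow, C4-C1 and C8-C9 rise to double bonds, C1-C9 drops to a single bond, and N2-N6 becomes a triple bond.

As drawn, from left to right, this step is a retro-Diels-Alder loss of dinitrogen from the bicyclic adduct of an azine and an alkene.

From these structures the forecaster reasoned that the C1-C9 double bond already in place should let the electrons reorganise continuously. It expected one stage through one transition state, with no intermediate. The forecaster judged the driving force large and the orbital match good. It reasoned that both should keep the barrier down. The forecaster expected an early transition state, with both carbon-nitrogen bonds only moderately stretched. The forecaster argued, mistakenly, that the formyl group should disfavour electron-rich allylic character at C4; as an inductive acceptor, that group would if anything stabilise such character. The forecaster thought the methyl group near C8 weakly donating. It concluded that C8-N2 should lengthen slightly ahead of N6-C4.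

I follow the path now. Here the level is B3LYP-D3(BJ)/def2-SVP in the gas phase, energies are told in electronic energy and a barrier is measured from the minimum at the reactant end of the path, save where something else is named. By bond order is meant the Wiberg bond order in the IAO basis.

Where does the transition state lie? The transition state is reached at 25% of the stretch of the path in which the bonds change. I watch C8-N2 and N6-C4: once 25% of the stretch of the path in which the bonds change lies behind, the electronic energy at B3LYP-D3(BJ)/def2-SVP in the gas phase has come to 6.4 kcal/mol above the minimum at the reactant end of the path; C8-N2 measures 1.80 Å (bond order 0.61), N6-C4 measures 1.84 Å (0.58).

The climb comes out as a 9.9 kcal/mol barrier above the minimum at the reactant end of the path, in electronic energy at ωB97M-V/def2-TZVP//B3LYP-D3(BJ)/def2-SVP in the gas phase. Beside it stands a 6.4 kcal/mol barrier above the minimum at the reactant end of the path, in electronic energy at B3LYP-D3(BJ)/def2-SVP in the gas phase. The blind forecast of 18.0 kcal/mol for the barrier in electronic energy above the minimum at the reactant end of the path at B3LYP-D3(BJ)/def2-SVP in the gas phase lies 11.6 kcal/mol over the calculated value.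

How far have the two breaking bonds gone at the transition state? The blind forecast that the transition state would be early holds: at the transition state the two breaking bonds stand, on average, at 36% of their change in bond order; under 40% counts as early and over 60% as late, so it is early; the per cent of the stretch measures something else, the place on the way.

Do the two carbon-nitrogen bonds change one after the other, or in the same stretch? The blind forecast that C8-N2 would change before N6-C4 along the path does not hold: along the path N6-C4 and C8-N2 change together. C8-N2 is half changed at 35% of the stretch of the path in which the bonds change; N6-C4 is half changed at 33% of that stretch.

How many stages does the path have? The blind forecast that the path would run in one stage holds: the path runs in one stage.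

Next I return to C8-N2 and N6-C4: once 74% of the stretch of the path in which the bonds change lies behind, the electronic energy at B3LYP-D3(BJ)/def2-SVP in the gas phase has come to 15.7 kcal/mol below the minimum at the reactant end of the path; C8-N2 measures 2.30 Å (bond order 0.11), N6-C4 measures 2.31 Å (0.11).

At 74% of that stretch the path is not yet at its end: the energy there lies 21.0 kcal/mol above the minimum at the product end of the path. The calculation gives a -36.7 kcal/mol reaction energy between the minima at the two ends of the path, in electronic energy at B3LYP-D3(BJ)/def2-SVP in the gas phase.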